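Two bonds have to form in `C[C:1]#[N+:6][CH2-:8].CCO[C:4]1=[CH:3]CCC1>>CCO[C@:4]12CCC[C@H:3]1[C:1](C)=[N:6][CH2:8]2`: C1-C3 and C8-C4. No atom leaves either molecule; every atom of both ends up in the product. Let us walk along the left side of the board. C1 carries a methyl group, N6 carries the formal positive charge, and C8 is a methylene end with the formal negative charge. The other molecule is a five-membered carbon ring with a double bond between C3 and C4 and an ethoxy group on C4.

As drawn, from left to right, this step is a 1,3-dipolar cycloaddition of a nitrile ylide to an alkene.

We join C1 to C3 and C8 to C4, so a new five-membered ring closes through C1, N6, C8, C4 and C3. It shares C3-C4 with the old ring, and C3-C4 drops to a single bond. A carbon-nitrogen triple bond on the left ends up as a double bond in the product, and the ethoxy group stays on C4.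

The drawing tells us which atoms meet, and now we have some open questions. How high is the saddle point? Where does the product end of the path lie? How far do these numbers differ from level to level?

The saddle point and the minima on both sides are optimised at B3LYP-D3(BJ)/def2-SVP, and every other level on our list is a single point on those structures. The level is B3LYP-D3(BJ)/def2-SVP in the gas phase, the energies are given in electronic energy and a barrier is counted from the separated molecules, unless something else is named.

Let us start with the saddle point. The calculation gives a 9.5 kcal/mol barrier at B3LYP-D3(BJ)/def2-SVP in the gas phase, in electronic energy, above the separated molecules. Three of our other levels share one functional and step through the basis sets, and the series opens with a 9.8 kcal/mol barrier at M06-2X/6-31G(d)//B3LYP-D3(BJ)/def2-SVP in the gas phase, in electronic energy, above the separated molecules. The next basis set brings an 11.5 kcal/mol barrier at M06-2X/6-311+G(d,p)//B3LYP-D3(BJ)/def2-SVP in the gas phase, in electronic energy, above the separated molecules. The third member of the series has a 13.5 kcal/mol barrier at M06-2X/def2-TZVP//B3LYP-D3(BJ)/def2-SVP in the gas phase, in electronic energy, above the separated molecules. A second functional completes our list, and there we have a 13.2 kcal/mol barrier at ωB97M-V/def2-TZVP//B3LYP-D3(BJ)/def2-SVP in the gas phase, in electronic energy, above the separated molecules.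

Now we turn to the product end of the path, with the levels in the same order. We begin with a -67.1 kcal/mol reaction energy at B3LYP-D3(BJ)/def2-SVP in the gas phase, in electronic energy, between the separate, relaxed molecules of the two sides. The series of basis sets opens with a -77.3 kcal/mol reaction energy at M06-2X/6-31G(d)//B3LYP-D3(BJ)/def2-SVP in the gas phase, in electronic energy, between the separate, relaxed molecules of the two sides. Its next member brings a -73.3 kcal/mol reaction energy at M06-2X/6-311+G(d,p)//B3LYP-D3(BJ)/def2-SVP in the gas phase, in electronic energy, between the separate, relaxed molecules of the two sides. Its third member has a -70.1 kcal/mol reaction energy at M06-2X/def2-TZVP//B3LYP-D3(BJ)/def2-SVP in the gas phase, in electronic energy, between the separate, relaxed molecules of the two sides. The second functional gives a -74.8 kcal/mol reaction energy at ωB97M-V/def2-TZVP//B3LYP-D3(BJ)/def2-SVP in the gas phase, in electronic energy, between the separate, relaxed molecules of the two sides.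

We come back to the saddle point and set each of its values beside the value at the geometry's own level. In the series of basis sets, going from B3LYP-D3(BJ)/def2-SVP to M06-2X/6-31G(d)//B3LYP-D3(BJ)/def2-SVP, in electronic energy in the gas phase, moves the barrier, counted from the separated molecules, by 0.3 kcal/mol: the two values count as about the same. Then going from B3LYP-D3(BJ)/def2-SVP to M06-2X/6-311+G(d,p)//B3LYP-D3(BJ)/def2-SVP, in electronic energy in the gas phase, raises the barrier, counted from the separated molecules, by 2.0 kcal/mol. The third member of the series comes next: going from B3LYP-D3(BJ)/def2-SVP to M06-2X/def2-TZVP//B3LYP-D3(BJ)/def2-SVP, in electronic energy in the gas phase, raises the barrier, counted from the separated molecules, by 4.0 kcal/mol. With the second functional on our list, going from B3LYP-D3(BJ)/def2-SVP to ωB97M-V/def2-TZVP//B3LYP-D3(BJ)/def2-SVP, in electronic energy in the gas phase, raises the barrier, counted from the separated molecules, by 3.7 kcal/mol.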